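`N#C[C:4]1=[C:1](c2cccc(Cl)c2)[C@@H:9]2O[C@H:8]1[CH:6]=[CH:2]2`

A cyano group on C4 and, on C1, a phenyl ring with a chlorine meta to its point of attachment: these are the groups on the substituted double bond in `N#C[C:4]1=[C:1](c2cccc(Cl)c2)[C@@H:9]2O[C@H:8]1[CH:6]=[CH:2]2>>N#C[C:4]#[C:1]c1cccc(Cl)c1.o1[cH:9][cH:2][cH:6][cH:8]1`. The step drawn here, read from left to right, is a retro-Diels-Alder loss of an alkyne from a 7-oxanorbornadiene to a furan.

The reactant `N#C[C:4]1=[C:1](c2cccc(Cl)c2)[C@H:9]2[CH:2]=[CH:6][C@@H:8]1O2` is a bicycle. Its six-membered carbon ring runs C4, C1, C9, C2, C6, C8, and one oxygen bridges C9 and C8. That oxygen closes two five-membered rings, one through C1 and C4, the other through C2 and C6. C9 and C8 are the bridgeheads: each bears one hydrogen and the oxygen, C9 is joined to C1 and C2, and C8 is joined to C4 and C6.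

The ring holds two double bonds as drawn. C4-C1 carries the two groups already named, and neither group has a bond that changes. C2-C6 carries one hydrogen on each carbon. The chlorine stands on the aryl ring, away from the reacting atoms, with several ring bonds between it and C1.

Two bonds break, C9-C1 and C8-C4, and these are the two single bonds that tie the substituted two-carbon unit to the bridgeheads. No new bond joins atoms that were apart in the reactant. The bicycle therefore comes apart into two molecules. One is the alkyne `N#C[C:4]#[C:1]c1cccc(Cl)c1`: C4-C1 rises to a triple bond, with the cyano group on C4 and the aryl ring on C1. The other is furan, `[cH:6]1[cH:2][cH:9]o[cH:8]1`, a flat-drawn five-membered ring of the oxygen and four carbons: C9-C2 and C6-C8 each rise to a double bond, C2-C6 drops to a single bond, and the oxygen keeps its two carbon neighbours.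

Counted from the reactant at its lowest located minimum; in this class one molecule passes through the saddle point; all at B3LYP-D3(BJ)/def2-SVP, geometries and harmonic frequencies too, as an ideal gas at 298.15 K and 1 atm. A Gibbs free energy of activation adds to the electronic barrier the changes in zero-point energy, thermal enthalpy and, times minus the temperature, entropy. In electronic energy 32.8 kcal/mol, in free energy 29.5 kcal/mol: this reaction's correction comes to -3.3 kcal/mol. The entropy term alone comes to -1.5 kcal/mol: a single molecule keeps its translation and nearly all its rotation on the way to the saddle point. Four in five of 196 counted reactions of the class show a correction from -4.4 kcal/mol to -3.0 kcal/mol, median -3.8 kcal/mol; here it lies inside that range. For a further reaction of the class: its electronic barrier less 3.8 kcal/mol, margin 0.8 kcal/mol: enough in at least four of five counted reactions. Here: 29.0 kcal/mol with the median correction, 29.5 kcal/mol by the calculation: 0.5 kcal/mol apart, inside the margin.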